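`[Cl:4][C:1][Cl:6].O=C(C[C:5]#[CH:9])C(F)(F)F>>O=C(C[C:5]1=[CH:9][C:1]1([Cl:4])[Cl:6])C(F)(F)F`

`[Cl:4][C:1][Cl:6].FC(F)C[C:5]#[CH:9]>>FC(F)C[C:5]1=[CH:9][C:1]1([Cl:4])[Cl:6]`

Taken from left to right as drawn, each of the two reactions is an addition of a singlet carbene to an alkyne (a cyclopropene forms).

One swap separates the two: the trifluoroacetyl member has a trifluoroacetyl group where the difluoromethyl member has a difluoromethyl group. Note for later: the first is a carbonyl carbon carrying oxygen and a trifluoromethyl group, the second a single carbon carrying two fluorines and a hydrogen.

Left-hand side of each reaction: two separate molecules, the carbene, which is C1 with Cl4 and Cl6 on it, and a terminal alkyne with its triple bond between C5 and C9. Right-hand side of each: one molecule, a cyclopropene, its three-membered ring made of C1, C5 and C9.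

Bond changes, the same for both members: C1-C9 and C1-C5 are the two new bonds, and C9-C5, triple on the left, is double on the right. No pair of atoms bonded on the left is unbonded on the right.

Where the swapped group sits: on neither C1, C5 nor C9, and next to none of them. It hangs on a methylene carbon, and that methylene is what stands on C5. This holds on both sides: on the left C5 is an alkyne carbon, on the right a ring carbon.

For both members the reaction energy is taken between the separate, relaxed molecules of the two sides, right-hand side less left-hand side; the four reaction energies are electronic energies, computed for the gas phase; two reaction energies within 1.0 kcal/mol of each other are too close to call; otherwise the more negative one is named as the lower; reactants and products keep the structures optimised at B3LYP-D3(BJ)/def2-SVP, at whichever level their energy is computed.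

At B3LYP/def2-SVP, -68.3 kcal/mol is computed as the reaction energy of the trifluoroacetyl member, -66.3 kcal/mol as that of the difluoromethyl member: a difference of 2.0 kcal/mol, and the trifluoroacetyl member lies lower.

Taken at B3LYP-D3(BJ)/def2-SVP, the reaction energy is -73.0 kcal/mol in the trifluoroacetyl member's case and -71.7 kcal/mol in the difluoromethyl member's; the trifluoroacetyl member's reaction energy is the lower of the two, by 1.3 kcal/mol.

Subtracting the trifluoroacetyl member's reaction energy from the difluoromethyl member's gives the energy of a formal exchange: the difluoromethyl member's reaction forwards, the trifluoroacetyl member's backwards.

Between B3LYP/def2-SVP and B3LYP-D3(BJ)/def2-SVP the shifts in reaction energy are -4.7 kcal/mol for the trifluoroacetyl member, -5.4 kcal/mol for the difluoromethyl member; the difference between the two changes by 0.7 kcal/mol, from +2.0 kcal/mol to +1.3 kcal/mol.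

From 147 reactions of this class 249 pairs were formed and counted: the median shift of a reaction energy is 4.6 kcal/mol in size, the median change of a difference 0.3 kcal/mol; eight in ten differences change by 0.8 kcal/mol or less; 67 pairs can be ranked at B3LYP/def2-SVP, and at B3LYP-D3(BJ)/def2-SVP the ranking is unchanged in 54, reversed in 1 and lost, as too close, in 12; the pairs counted for the class include this pair.

On a further pair from this class, no correction is applied: the difference at B3LYP/def2-SVP is taken over at B3LYP-D3(BJ)/def2-SVP, and eight times out of ten that misses by 0.8 kcal/mol or less; of the 67 ranked pairs the ranking survives in 54; one reaction energy alone shifts by 4.6 kcal/mol in the median, at least double the 0.3 kcal/mol of a difference; what is measured is the change of level, not the error of either level.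

For this pair the rule is off by 0.7 kcal/mol, a miss within the 0.8 kcal/mol that covers eight pairs in ten; the trifluoroacetyl member stays the lower member, at B3LYP/def2-SVP and at B3LYP-D3(BJ)/def2-SVP.

How often such an estimate holds was counted on some computed cases of the class; for further cases it may hold less often.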